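The step is drawn as `C1C([C@H](C(Nc2cccc3c2C[CH:6]C3)=O)c2ccc(CN3C(COC(c4ccccc4)=N3)=O)cc2)CCC1.[CH:9](C#N)=[CH2:5]>>[CH:9]([CH2:5][C@@H:6]1Cc2c(NC([C@@H](C3CCCC3)c3ccc(CN4N=C(c5ccccc5)OCC4=O)cc3)=O)cccc2C1)C#N`. In the substrate, C6 is a carbon of a five-membered ring fused to a benzene ring, and two methylene groups flank it. C6 carries the unpaired electron and one hydrogen. In the acrylonitrile, C5 is the terminal methylene carbon of the alkene, and C9 bears the cyano group. One bond forms, C6-C5, and C5-C9 turns into a single bond. In the product, C9 carries the unpaired electron beside the cyano group.

As drawn, the step is an attack of a carbon radical on an alkene that carries an acceptor group.

The forecaster reasoned that the radical at C6 would be nucleophilic and the alkene electron-poor. It expected a polar match to lower the barrier through partial charge transfer at the transition state. It also expected some binding between the partners to be lost at the geometry of attack, which would add to the barrier. The forecaster concluded that the barrier should be low and the forming bond long at an early transition state.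

The optimised transition state has C6-C5 measuring 2.29 Å at the transition state. The guess of 2.32 Å for C6-C5 ended up 0.03 Å too long. The alkene bond shows a C5-C9 length of 1.33 Å at the reactant end, then C5-C9 measuring 1.35 Å at the transition state, and C5-C9 measuring 1.49 Å at the path's product end. The new bond stands at C6-C5 measuring 1.54 Å in the path's last minimum.

How high is the barrier? Values are gas-phase electronic energy, measured from the complex of both partners. The origin of energies and coordinates is OrbMol v2 (a neural network potential). The calculation arrives at a barrier that comes to 5.4 kcal/mol. The blind guess of 6.5 kcal/mol for the barrier came out 1.1 kcal/mol too high. For the step as a whole, the computed balance is a reaction energy that comes to -27.6 kcal/mol between the path's two minima. The barrier starts from one conformer and arrangement of the partners, and a lower one may exist. The potential approximates ωB97M-V with def2-TZVPD.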